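When this four-membered ring opens, how high is the barrier to each of the two alkenes it can give? Here is the step in front of you: `O=[N+]([O-])c1ccc([C:2]2=[CH:6][C:9](=O)[C@H:4]2Cl)cc1>>O=[N+]([O-])c1ccc(/[C:2]([CH:6]=[C:9]=O)=[CH:4]\Cl)cc1`. Read the reactant atom by atom, `O=[N+]([O-])c1ccc([C:2]2=[CH:6][C:9](=O)[C@H:4]2Cl)cc1`. The ring holds four carbons. C2 carries the nitrophenyl group and is double-bonded to C6. C6 is joined to C9, the carbonyl carbon. C9 is joined to C4, and C4 carries the chlorine and closes the ring back to C2.

What has to change? C9-C4 breaks, and that opens the ring. C9-C6 rises to a double bond, which puts C6, C9 and the oxygen in a row joined by two double bonds. C2-C4 rises to a double bond, and C6-C2 drops to a single bond. Count them up: one bond breaks, no bond forms, and three bonds change their order.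

Where, then, is the fork? The list of bonds is the same on both paths. The paths go by the name of the new alkene at C2-C4. One ends at the Z-alkene, `O=[C:9]=[CH:6]/[C:2](=[CH:4]/Cl)c1ccc([N+](=O)[O-])cc1`, and the other at the E-alkene, `O=[C:9]=[CH:6]/[C:2](=[CH:4]\Cl)c1ccc([N+](=O)[O-])cc1`. Look at the two ends of that new double bond in the drawings: C4 carries the chlorine and a hydrogen, C2 carries the nitrophenyl group and the chain through C6, so each end has two different partners and two arrangements exist.

That leaves open questions for you. How high is each barrier? Where along its path does each transition state stand? What charges do C9 and C4, the atoms of the breaking bond, carry at the two saddle points? And how do the two ends of each path compare?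

Start with the heights. Barriers are counted from the reactant at its lowest located minimum; unless something else is named they are given in electronic energy, in the gas phase, at ωB97M-V/def2-TZVP//B3LYP-D3(BJ)/def2-SVP. Both paths start from `O=C1C=C(c2ccc([N+](=O)[O-])cc2)[C@@H]1Cl`, and from the Z-alkene path to the E-alkene path the barrier in electronic energy above the reactant at its lowest located minimum at ωB97M-V/def2-TZVP//B3LYP-D3(BJ)/def2-SVP in the gas phase goes up by 8.6 kcal/mol, from 25.9 kcal/mol to 34.5 kcal/mol. Does the calculation separate the two? The Z-alkene path is favoured over the E-alkene path, of the paths computed.

Now stand at the two transition states. Charges are IAO charges and bond orders are Wiberg bond orders in the IAO basis, at B3LYP-D3(BJ)/def2-SVP. Where does each one lie on its path? The Z-alkene transition state is central, and the E-alkene transition state is late.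

Take the carbonyl carbon next. On the two paths you find a charge of 0.40 e on C9 at the Z-alkene transition state and a charge of 0.42 e on C9 at the E-alkene transition state. And the carbon that carries the chlorine? The charge on C4 at the Z-alkene transition state, -0.24 e, and that at the E-alkene transition state, -0.25 e, are about the same.

What about reactant and product on each path? The reaction energy in electronic energy between the separate, relaxed molecules of the two sides at ωB97M-V/def2-TZVP//B3LYP-D3(BJ)/def2-SVP in the gas phase on the E-alkene path, -0.5 kcal/mol, is lower than that on the Z-alkene path, 1.1 kcal/mol.

You can see how far the gap hangs on the method from a second pair of barriers, where the barrier in electronic energy above the reactant at its lowest located minimum at B3LYP-D3(BJ)/def2-SVP in the gas phase on the E-alkene path, 32.3 kcal/mol, is higher than that on the Z-alkene path, 23.0 kcal/mol.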